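`[CH:1]#[N+:4][S-:8].C[C:3](C)=[CH:6]c1ncco1>>C[C:3]1(C)[CH:1]=[N:4][S:8][C@@H:6]1c1ncco1`

`FC(F)[C:1]#[N+:4][S-:8].C[C:3](C)=[CH:6]c1ncco1>>C[C:3]1(C)[C:1](C(F)F)=[N:4][S:8][C@@H:6]1c1ncco1`

Each of the two reactions drawn here, read from left to right, is a 1,3-dipolar cycloaddition of a nitrile sulfide to an alkene.

The single change between the two structures stands on C1: the hydrogen member carries a hydrogen atom there, the difluoromethyl member a difluoromethyl group, whose carbon holds two fluorine atoms and one hydrogen atom. C1 is itself a reacting atom, one that gains a bond, and the group sits directly on it. In each nitrile sulfide, the chain C1, N4, S8 is drawn with a triple bond between C1 and N4, a positive formal charge on N4 and a negative formal charge on S8. The alkene partner, common to both members, has a double bond between C3 and C6; C3 bears two methyl groups, and C6 bears one hydrogen atom and an oxazole ring, attached through the ring carbon that lies between its oxygen and nitrogen. In both reactions two bonds form, C1-C3 and S8-C6, and no bond is drawn as breaking. The bond C1-N4 is drawn double in the product, and C3-C6 drops to a single bond. Each product is a five-membered ring of C1, N4, S8, C6 and C3, with sulfur and nitrogen bonded to each other. C3 keeps its two methyl groups, C6 keeps the oxazole ring and is a stereocentre, and C1 retains the group it brought.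

A barrier means, for both members, the height above the separated molecules; all barriers here are electronic energies in the gas phase; no lower barrier is named where the two lie within 1.0 kcal/mol; both levels use one set of geometries, optimised at B3LYP-D3(BJ)/def2-SVP.

The barriers at B3LYP-D3(BJ)/def2-SVP are 5.7 kcal/mol for the hydrogen member and 2.0 kcal/mol for the difluoromethyl member; the gap is 3.7 kcal/mol, and the lower barrier is the difluoromethyl member's.

The hydrogen member comes to a barrier of 8.0 kcal/mol at B3LYP-D3(BJ)/def2-TZVP, the difluoromethyl member to one of 6.4 kcal/mol: the two lie 1.6 kcal/mol apart, and the difluoromethyl member has the lower barrier.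

The hydrogen member's barrier moves by +2.3 kcal/mol from B3LYP-D3(BJ)/def2-SVP to B3LYP-D3(BJ)/def2-TZVP, the difluoromethyl member's by +4.4 kcal/mol; taken as the difluoromethyl member's barrier less the hydrogen member's, the gap is -3.7 kcal/mol at B3LYP-D3(BJ)/def2-SVP and -1.6 kcal/mol at B3LYP-D3(BJ)/def2-TZVP, a move of 2.1 kcal/mol.

For the 529 pairs counted in this class, which 374 reactions make up, the sizes of the moves have these medians: 2.7 kcal/mol for a barrier, 0.3 kcal/mol for a gap; for eight of ten gaps the move is 0.8 kcal/mol or less; 285 of the pairs have a gap that is called at B3LYP-D3(BJ)/def2-SVP: at B3LYP-D3(BJ)/def2-TZVP the order is kept in 255 of these, turned round in none and too close to call in 30; the class's count takes in this pair too.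

With a further pair of the class in view, what the gap is at B3LYP-D3(BJ)/def2-SVP serves as the estimate at B3LYP-D3(BJ)/def2-TZVP, and eight of ten stay within 0.8 kcal/mol of that; a barrier by itself moves by 2.7 kcal/mol in the median, at least twice as far as a gap (0.3 kcal/mol); how true either level is lies outside these numbers.

The gap of this pair moves by 2.1 kcal/mol, which lies beyond the 0.8 kcal/mol that covers eight cases of ten; and the order stands: the lower barrier is the difluoromethyl member's at B3LYP-D3(BJ)/def2-SVP and at B3LYP-D3(BJ)/def2-TZVP.

How often such an estimate holds was counted on some computed cases of the class; for further cases it may hold less often.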